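`COC(=O)[c:1]1[n:2][n:5][n:6](-c2ccc(OC)cc2)[n:7]1`

The reactant is a five-membered ring of one carbon and four nitrogens. A methyl ester group sits on the ring carbon C1, and a para-methoxyphenyl group sits on the ring nitrogen N6. Going round the ring from C1, the atoms are N2, N5, N6 and N7, and N7 is bonded back to C1. The reaction as drawn is `COC(=O)[c:1]1[n:2][n:5][n:6](-c2ccc(OC)cc2)[n:7]1>>COC(=O)[C:1]#[N+:7][N-:6]c1ccc(OC)cc1.[N:2]#[N:5]`. As drawn, from left to right, this step is a loss of dinitrogen from a 2,5-disubstituted tetrazole to a nitrile imine. The bonds C1-N2 and N6-N5 break. N2 and N5 leave as `N#N`, and C1, N7 and N6 remain joined in `COC(=O)C#[N+][N-]c1ccc(OC)cc1`.

The forecaster reasoned that the ester group on C1 would conjugate with the developing carbon-nitrogen triple bond and lower the barrier somewhat. The forecaster thought that the aryl group on N6 would still provide conjugation. A barrier typical of thermal tetrazole fragmentations should result. The forecaster assumed that nitrogen-nitrogen single bonds in such a ring would be weaker than the carbon-nitrogen bond. N6-N5 should stretch ahead of C1-N2 because its cleavage would most directly build the triple bond of the leaving dinitrogen. The forecaster judged the overall energy change to be mild, and it concluded that the transition state should be central. The forecaster pictured a single saddle with no intermediate, and it expected the path to run in one stage.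

Next comes the path itself, starting from the reactant end. Unless something else is named, an energy here is an electronic energy at B3LYP-D3(BJ)/def2-SVP in the gas phase, and a barrier is counted from the minimum at the reactant end of the path. By bond order is meant the Wiberg bond order in the IAO basis. Where do C1-N2 and N6-N5 stand on the climb? 26% into the stretch of the path in which the bonds change, the electronic energy at B3LYP-D3(BJ)/def2-SVP in the gas phase stands at 23.8 kcal/mol above the minimum at the reactant end of the path; C1-N2 is 1.38 Å long (bond order 1.16), N6-N5 is 1.92 Å long (0.60).

Do these two bonds change together or one after the other? The blind forecast that N6-N5 would change before C1-N2 along the path holds: along the path C1-N2 lags behind N6-N5. In the calculation, N6-N5 reaches half of its change at 24% of the stretch of the path in which the bonds change, and C1-N2 reaches half of its change at 66% of that stretch.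

On the shape of the energy profile, the blind forecast that the path would run in one stage does not hold: the path runs in two stages through a single transition state, with no minimum between them. Where does the transition state lie? The transition state lies at 71% of the stretch of the path in which the bonds change. The blind forecast that the transition state would be central does not hold: the two breaking bonds have made 74% of their change in bond order at the transition state, on average: by that measure (under 40% early, over 60% late) it is late; where it lies on the way, in per cent of the stretch, is another measure.

How high is the barrier? The calculation gives a 45.6 kcal/mol barrier in electronic energy above the minimum at the reactant end of the path at ωB97M-V/def2-TZVP//B3LYP-D3(BJ)/def2-SVP in the gas phase beside a 36.4 kcal/mol barrier in electronic energy above the minimum at the reactant end of the path at B3LYP-D3(BJ)/def2-SVP in the gas phase. The blind forecast of 37.0 kcal/mol for the barrier in electronic energy above the minimum at the reactant end of the path at B3LYP-D3(BJ)/def2-SVP in the gas phase was 0.6 kcal/mol too high, which counts as a hit.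

Beyond the transition state the eye returns to C1-N2 and N6-N5: 99% into the stretch of the path in which the bonds change, the electronic energy at B3LYP-D3(BJ)/def2-SVP in the gas phase stands at 26.4 kcal/mol above the minimum at the reactant end of the path; C1-N2 is 2.37 Å long (bond order 0.08), N6-N5 is 2.56 Å long (0.06). At 99% of that stretch the path is not yet at its end: the energy there lies 11.2 kcal/mol above the minimum at the product end of the path. The step has a 15.2 kcal/mol reaction energy in electronic energy between the minima at the two ends of the path at B3LYP-D3(BJ)/def2-SVP in the gas phase.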